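`C/[N:9]=[N+:2](\C)[N-:6]C(=O)C(F)(F)F.Cl[C:1]#[CH:7]>>C[N:9]1[N:2](C)[N:6](C(=O)C(F)(F)F)[C:1](Cl)=[CH:7]1`

`C/[N:9]=[N+:2](\C)[N-:6]c1ccc(F)cc1.Cl[C:1]#[CH:7]>>C[N:9]1[N:2](C)[N:6](c2ccc(F)cc2)[C:1](Cl)=[CH:7]1`

The pair shown is made of two reactions of a single class: from left to right as drawn, a 1,3-dipolar cycloaddition of an azimine to an alkyne each time.

Common to both members: the left-hand side holds the alkyne, with chlorine on C1 and hydrogen on C7, and an open chain of three nitrogens, N9, N2 and N6, with a methyl group on N9 and another on N2. N2 carries the formal positive charge and N6 the formal negative charge. The right-hand side of each is one molecule, a five-membered ring of N9, N2, N6, C1 and C7, with both formal charges gone. Two bonds form, N9-C7 and N6-C1, and these are the bonds that the right-hand side has and the left-hand side lacks. Nothing is cut outright: N9-N2 drops to a single bond, and C7-C1 goes from triple to double.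

The changed group sits on N6 on each side, directly on an atom whose bonds change. In the trifluoroacetyl member N6 carries a carbonyl carbon, which in turn bears a trifluoromethyl group. In the 4-fluorophenyl member N6 carries a carbon of a benzene ring, with fluorine para to that carbon. On the right-hand side N6 is a ring atom, bonded to N2, C1 and that group.

Structures are not part of the comparison: reactants and products are those of B3LYP-D3(BJ)/def2-SVP, and so are the harmonic frequencies; only the kind of energy changes; level and medium stay B3LYP-D3(BJ)/def2-SVP and the gas phase; lower means more negative or less positive, and a lower member is named only where the two differ by more than 1.0 kcal/mol; for both members the reaction energy is taken between the separate, relaxed molecules of the two sides, right-hand side less left-hand side; each free energy is that of ideal gases at 1 atm and 298.15 K; a product that is one molecule has less free motion than the two reactants had, and only the free energy counts that loss of entropy.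

In electronic energy, -65.7 kcal/mol is computed as the reaction energy of the trifluoroacetyl member, -58.8 kcal/mol as that of the 4-fluorophenyl member, so that the trifluoroacetyl member lies 6.9 kcal/mol lower.

For the reaction energy in free energy the calculation returns -48.6 kcal/mol for the trifluoroacetyl member and -43.5 kcal/mol for the 4-fluorophenyl member: the trifluoroacetyl member is lower in reaction energy by 5.1 kcal/mol.

On paper, the 4-fluorophenyl member's reaction forwards and the trifluoroacetyl member's backwards add up to an exchange, whose energy is the 4-fluorophenyl member's reaction energy less the trifluoroacetyl member's.

From electronic energy to free energy, +17.1 kcal/mol is the shift of the trifluoroacetyl member's reaction energy and +15.3 kcal/mol that of the 4-fluorophenyl member's; the difference reads +6.9 kcal/mol in electronic energy and +5.1 kcal/mol in free energy and so changes by 1.8 kcal/mol.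

In this class, where 570 pairs of 377 reactions are counted, a pair's difference changes by a median of 0.7 kcal/mol, against 17.1 kcal/mol for a reaction energy alone, both as sizes; in eight pairs out of ten the change is 1.3 kcal/mol or less; a lower member can be named in electronic energy in 447 pairs: in free energy the same member is lower in 418, the other in 1, and the call is too close in 28; this pair is part of that count.

If the pair is a new one of this class, the difference in free energy can be put equal to the one in electronic energy, a rule that is off by 1.3 kcal/mol or less eight times out of ten; the ranking is kept in 418 of 447 ranked pairs; single reaction energies are shifted at least twice as much, 17.1 kcal/mol against 0.7 kcal/mol in the median; agreement between the two settings is counted; the accuracy of the harmonic treatment is a separate matter.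

The rule, applied to this pair, misses by 1.8 kcal/mol, outside the 1.3 kcal/mol allowed; the trifluoroacetyl member stays the lower member, in electronic energy and in free energy.

How often such an estimate holds was counted on some computed cases of the class; for further cases it may hold less often.

With the geometries unchanged, a better level, ωB97M-V/def2-TZVP, gives electronic reaction energies of -63.2 kcal/mol for the trifluoroacetyl member and -60.8 kcal/mol for the 4-fluorophenyl member. In free energy, by the same corrections as above, they become -46.1 kcal/mol for the trifluoroacetyl member and -45.5 kcal/mol for the 4-fluorophenyl member, so there the two reaction energies are too close to rank.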